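A: Take `C[C:3](=[O:4])[C-:9](C)[N+:2]#[C:8]C1OCCO1>>C[c:3]1[o:4][c:8](C2OCCO2)[n:2][c:9]1C` and read off the bonds. C8-O4 forms, and no drawn bond breaks. C3-O4 drops to a single bond, and C9-C3 gains double-bond character. C8-N2 is drawn triple on the left and stands in the ring on the right.

B: What does the drawn product look like?

A: It has a five-membered ring with two methyl groups on it.

B: And what is the step called?

A: As drawn, from left to right, this step is a ring closure of a C-acyl nitrile ylide to an oxazole.

B: How high is the saddle point, and how many numbers can stand for that one height?

A: The convention comes with the answer: the setting, unless another is named: electronic energy, ωB97M-V/def2-TZVP//B3LYP-D3(BJ)/def2-SVP, the gas phase, with a barrier measured from the reactant at its lowest located minimum. On that footing the step has a barrier of 3.5 kcal/mol in electronic energy above the reactant at its lowest located minimum at ωB97M-V/def2-TZVP//B3LYP-D3(BJ)/def2-SVP in the gas phase.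

B: Which term comes next?

A: Zero-point energy is the vibrational energy that a molecule keeps even at absolute zero. With that term included, the calculation arrives at a barrier of 3.3 kcal/mol in electronic energy with zero-point energy above the reactant at its lowest located minimum at ωB97M-V/def2-TZVP//B3LYP-D3(BJ)/def2-SVP in the gas phase.

B: And the shift, seen at the level of the geometry?

A: At B3LYP-D3(BJ)/def2-SVP in the gas phase, electronic energy with zero-point energy in place of electronic energy moves the barrier, counted from the reactant at its lowest located minimum, by 0.2 kcal/mol: the two values count as about the same.

B: Enthalpy?

A: The step shows a barrier of 2.8 kcal/mol in enthalpy above the reactant at its lowest located minimum at ωB97M-V/def2-TZVP//B3LYP-D3(BJ)/def2-SVP in the gas phase. At B3LYP-D3(BJ)/def2-SVP in the gas phase, enthalpy in place of electronic energy moves the barrier, counted from the reactant at its lowest located minimum, by 0.7 kcal/mol: the two values count as about the same.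

B: Now free energy, with the harmonic treatment.

A: Here the saddle point carries a barrier of 4.6 kcal/mol in free energy (harmonic, 1 atm) above the reactant at its lowest located minimum at ωB97M-V/def2-TZVP//B3LYP-D3(BJ)/def2-SVP in the gas phase. At B3LYP-D3(BJ)/def2-SVP in the gas phase, free energy (harmonic, 1 atm) in place of electronic energy raises the barrier, counted from the reactant at its lowest located minimum, by 1.1 kcal/mol.

B: And the low modes?

A: Treated that way, the step comes out with a barrier of 4.1 kcal/mol in free energy (low modes after Grimme, 1 atm) above the reactant at its lowest located minimum at ωB97M-V/def2-TZVP//B3LYP-D3(BJ)/def2-SVP in the gas phase.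

B: What does the standard state do?

A: On the harmonic route the step has a barrier of 4.6 kcal/mol in free energy (harmonic, 1 M) above the reactant at its lowest located minimum at ωB97M-V/def2-TZVP//B3LYP-D3(BJ)/def2-SVP in the gas phase. On the route with treated low modes it has a barrier of 4.1 kcal/mol in free energy (low modes after Grimme, 1 M) above the reactant at its lowest located minimum at ωB97M-V/def2-TZVP//B3LYP-D3(BJ)/def2-SVP in the gas phase.

B: Where does the step lead?

A: The step ends with a reaction energy of -49.4 kcal/mol in electronic energy between the minima at the two ends of the path at ωB97M-V/def2-TZVP//B3LYP-D3(BJ)/def2-SVP in the gas phase. The geometry's functional gives a reaction energy of -41.0 kcal/mol in electronic energy between the minima at the two ends of the path at B3LYP-D3(BJ)/def2-SVP in the gas phase.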